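Let us put `C[C@H:7]([C:9]#N)[CH2:3][CH:8]=O` on the board and read it as drawn. C7 carries a methyl group, a hydrogen and the cyano group, whose carbon is C9. Next to C7 sits the methylene C3, and C3 is bonded to the aldehyde carbon C8. The products are propene, `C[CH:7]=[CH2:3]`, and `N#[C:9][CH:8]=O`, in which the cyano carbon sits directly on the aldehyde carbon. The bookkeeping is short. C8-C9 forms. C7-C9 breaks, and C3-C8 breaks as well. C7-C3 rises to a double bond. No hydrogen changes its place, and the reacting atoms C7, C3, C8 and C9 make up a ring of four atoms at the transition state.

What would someone say who has only these drawings? The forecaster reasoned that a four-center fragmentation in which no hydrogen moves should cost a great deal of energy. It reasoned that two carbon-carbon single bonds have to go with scant compensation, and it thought that the polarization of the cyano and carbonyl groups would take something off the price. On the sequence, the forecaster pictured C9 as carbanion-like and C8 as the natural electrophile, so it expected C9 to lean toward C8 at the outset. The forecaster thought that C3-C8 would let go only once C8 had some bonding to C9. It expected a single saddle point near the middle of the coordinate, and it expected the ring opening to finish behind it as a second stage.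

Now we walk the path. Two conventions go on the board before any value: what follows is electronic energy at B3LYP-D3(BJ)/def2-SVP in the gas phase wherever nothing else is named, with each barrier counted from the minimum at the reactant end of the path, and the bond orders are of Wiberg's kind, in the IAO basis.

Our stop on the reactant side is a place to look at all three forming or breaking bonds of the ring side by side: at 24% of the stretch of the path in which the bonds change the electronic energy at B3LYP-D3(BJ)/def2-SVP in the gas phase is 53.7 kcal/mol above the minimum at the reactant end of the path, with C8-C9 at 2.04 Å (bond order 0.20), C7-C9 at 1.88 Å (0.74), C3-C8 at 1.55 Å (0.93).

From here we keep an eye on the aldehyde carbon and its two partners, old and new. As to where the top is, the transition state lies at 50% of the stretch of the path in which the bonds change. Regarding its character, the blind forecast that the transition state would be central holds: judged by how far the bond changes have come, the transition state is central. For the height at that top the calculation gives a 77.3 kcal/mol barrier in electronic energy above the minimum at the reactant end of the path at B3LYP-D3(BJ)/def2-SVP in the gas phase. A single-point energy on the same geometry gives a 79.7 kcal/mol barrier in electronic energy above the minimum at the reactant end of the path at ωB97M-V/def2-TZVP//B3LYP-D3(BJ)/def2-SVP in the gas phase. The blind forecast of 57.0 kcal/mol for the barrier in electronic energy above the minimum at the reactant end of the path at B3LYP-D3(BJ)/def2-SVP in the gas phase lies 20.3 kcal/mol under the calculated value.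

Beyond the saddle the question is what still ties the propene carbons to the departing fragment: at 74% of the stretch of the path in which the bonds change the electronic energy at B3LYP-D3(BJ)/def2-SVP in the gas phase is 61.1 kcal/mol above the minimum at the reactant end of the path, with C8-C9 at 1.56 Å (bond order 0.90), C7-C9 at 2.35 Å (0.05), C3-C8 at 1.92 Å (0.36).

Which bond goes when? For the cyano carbon's old bond and the aldehyde carbon's old bond, along the path C7-C9 changes before C3-C8. The midpoints can be given bond by bond: C8-C9 is half changed at 44% of the stretch of the path in which the bonds change, and C3-C8 is half changed at 64% of that stretch. On the sequence of these two: the blind forecast that C8-C9 would change before C3-C8 along the path holds: along the path C8-C9 changes before C3-C8. That leaves the profile of the whole event, and here the forecast that the path would run in two stages does not hold: along the path the bonds change in one stage.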